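Notes to self on this step, starting from the bonds. In `CC(C)Oc1ccc([CH2:7][c:1]2[n:2][o:3][c:9](=O)[o:6]2)cc1>>CC(C)Oc1ccc([CH2:7][N:2]=[C:1]=[O:6])cc1.O=[C:9]=[O:3]`, C7-N2 forms, and C7-C1, N2-O3 and C9-O6 break: one bond forms and three break.

Reading the left side: the ring holds five atoms, C1, N2, O3, C9 and O6, with a carbonyl oxygen on C9. C7 is a methylene carbon joining C1 to a benzene ring, and that benzene ring carries the isopropoxy group para to C7. C7 leaves C1 and ends up on N2, the ring neighbour of C1. The ring opens into two fragments: C1, N2 and O6 stay with C7 in the isocyanate, while C9, O3 and the carbonyl oxygen leave as carbon dioxide. Both C1-O6 and O3-C9 are single in the ring as drawn. C1-O6 rises to a double bond, and O3-C9 rises to a double bond as well.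

The step drawn here, read from left to right, is a loss of carbon dioxide from a dioxazolone to an isocyanate (the Lossen type).

Now the ground rules for every number below. The level is B3LYP-D3(BJ)/def2-SVP in the gas phase and the energies are given in electronic energy, unless something else is named; a barrier is counted from the reactant at its lowest located minimum. The saddle point and the minima on both sides were optimised at B3LYP-D3(BJ)/def2-SVP, and every other level here is a single point on those structures.

What does changing only the basis set do to the barrier? What do the two remaining levels do, each with its own functional and basis set? How high is the barrier at each level?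

Shifts come ahead of the barriers themselves. Start with the level that keeps the functional of the geometry.

In electronic energy in the gas phase, the change from B3LYP-D3(BJ)/def2-SVP to B3LYP-D3(BJ)/def2-TZVP//B3LYP-D3(BJ)/def2-SVP lowers the barrier, counted from the reactant at its lowest located minimum, by 3.3 kcal/mol.

Next, a new functional and a new basis set at once.

In electronic energy in the gas phase, the change from B3LYP-D3(BJ)/def2-SVP to M06-2X/6-311+G(d,p)//B3LYP-D3(BJ)/def2-SVP raises the barrier, counted from the reactant at its lowest located minimum, by 6.3 kcal/mol.

The remaining single point has its own functional too.

In electronic energy in the gas phase, the change from B3LYP-D3(BJ)/def2-SVP to ωB97X-D/6-311+G(d,p)//B3LYP-D3(BJ)/def2-SVP raises the barrier, counted from the reactant at its lowest located minimum, by 3.4 kcal/mol.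

Now the heights, in the same order, with the level of the geometry at the head of the list. Starting there, the step has a barrier of 36.7 kcal/mol in electronic energy above the reactant at its lowest located minimum at B3LYP-D3(BJ)/def2-SVP in the gas phase. The next single point comes to a barrier of 33.4 kcal/mol in electronic energy above the reactant at its lowest located minimum at B3LYP-D3(BJ)/def2-TZVP//B3LYP-D3(BJ)/def2-SVP in the gas phase. Then comes a barrier of 43.0 kcal/mol in electronic energy above the reactant at its lowest located minimum at M06-2X/6-311+G(d,p)//B3LYP-D3(BJ)/def2-SVP in the gas phase. Closing the list stands a barrier of 40.1 kcal/mol in electronic energy above the reactant at its lowest located minimum at ωB97X-D/6-311+G(d,p)//B3LYP-D3(BJ)/def2-SVP in the gas phase.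

Now the two sides of the reaction, the ring compound against the isocyanate and carbon dioxide. What is the reaction energy at each level? Going through the same four levels in the same order, the step has a -38.3 kcal/mol reaction energy in electronic energy between the separate, relaxed molecules of the two sides at B3LYP-D3(BJ)/def2-SVP in the gas phase. Next stands a -42.5 kcal/mol reaction energy in electronic energy between the separate, relaxed molecules of the two sides at B3LYP-D3(BJ)/def2-TZVP//B3LYP-D3(BJ)/def2-SVP in the gas phase. Then comes a -39.0 kcal/mol reaction energy in electronic energy between the separate, relaxed molecules of the two sides at M06-2X/6-311+G(d,p)//B3LYP-D3(BJ)/def2-SVP in the gas phase. The list ends with a -41.5 kcal/mol reaction energy in electronic energy between the separate, relaxed molecules of the two sides at ωB97X-D/6-311+G(d,p)//B3LYP-D3(BJ)/def2-SVP in the gas phase.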